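In `CC(=O)O[C@@H:2]1[C:7](=O)[CH:5]=[C:4]1C`, C2 carries an acetoxy group through its oxygen and stands beside the ketone carbon C7. C4, the other neighbour of C2, carries a methyl group and is double-bonded to C5, which bears a hydrogen. The ring has four atoms. The step as drawn is `CC(=O)O[C@@H:2]1[C:7](=O)[CH:5]=[C:4]1C>>CC(=O)O/[CH:2]=[C:4](\C)[CH:5]=[C:7]=O`.

The step drawn here, read from left to right, is an electrocyclic ring opening of a cyclobutenone to a vinylketene.

C7-C2 breaks, C7-C5 rises to a double bond, C4-C2 rises to a double bond, and C5-C4 drops to a single bond.

The forecaster reasoned that the oxygen on C2 should turn outward as the ring opens and act as a lone-pair donor. The forecaster expected a barrier lowered by that oxygen, set against a cyclobutenone without the group. For the energy of the whole step, the forecaster argued that relief of the tight four-membered ring should favour opening. It judged that forming a ketene from a ring ketone should cost energy, and that the two effects would nearly cancel. The forecaster concluded that conjugation of the enol ester would recover a little, and that the step would end up uphill.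

How high is the climb? The level is ωB97M-V/def2-TZVP//B3LYP-D3(BJ)/def2-SVP in the gas phase and the energies are given in electronic energy, unless something else is named; a barrier is counted from the reactant at its lowest located minimum. For this opening, the calculation gives a 26.6 kcal/mol barrier in electronic energy above the reactant at its lowest located minimum at ωB97M-V/def2-TZVP//B3LYP-D3(BJ)/def2-SVP in the gas phase. The blind forecast of 28.0 kcal/mol for the barrier in electronic energy above the reactant at its lowest located minimum at ωB97M-V/def2-TZVP//B3LYP-D3(BJ)/def2-SVP in the gas phase came out 1.4 kcal/mol too high, which counts as a hit. Between the two ends of the step lies a reaction energy of 0.5 kcal/mol in electronic energy between the separate, relaxed molecules of the two sides at ωB97M-V/def2-TZVP//B3LYP-D3(BJ)/def2-SVP in the gas phase. The blind forecast of 4.0 kcal/mol for the reaction energy in electronic energy between the separate, relaxed molecules of the two sides at ωB97M-V/def2-TZVP//B3LYP-D3(BJ)/def2-SVP in the gas phase came out 3.5 kcal/mol too high.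

The same saddle point can carry other numbers. Zero-point energy is the vibrational energy that a molecule keeps even in its lowest state. With that term included, the opening has a 24.7 kcal/mol barrier in electronic energy with zero-point energy above the reactant at its lowest located minimum at ωB97M-V/def2-TZVP//B3LYP-D3(BJ)/def2-SVP in the gas phase. Enthalpy is the next kind of energy, and there the step has a 24.9 kcal/mol barrier in enthalpy above the reactant at its lowest located minimum at ωB97M-V/def2-TZVP//B3LYP-D3(BJ)/def2-SVP in the gas phase. Moving on to free energy, the computed value is a 24.0 kcal/mol barrier in free energy (harmonic, 1 atm) above the reactant at its lowest located minimum at ωB97M-V/def2-TZVP//B3LYP-D3(BJ)/def2-SVP in the gas phase. A different handling of the low modes leaves a 24.4 kcal/mol barrier in free energy (low modes after Grimme, 1 atm) above the reactant at its lowest located minimum at ωB97M-V/def2-TZVP//B3LYP-D3(BJ)/def2-SVP in the gas phase. The standard state comes at the end of this list, with a 24.0 kcal/mol barrier in free energy (harmonic, 1 M) above the reactant at its lowest located minimum at ωB97M-V/def2-TZVP//B3LYP-D3(BJ)/def2-SVP in the gas phase and a 24.4 kcal/mol barrier in free energy (low modes after Grimme, 1 M) above the reactant at its lowest located minimum at ωB97M-V/def2-TZVP//B3LYP-D3(BJ)/def2-SVP in the gas phase.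

Now keep the structures and swap the method. The barrier in electronic energy above the reactant at its lowest located minimum in the gas phase, always with the saddle point and the minima on both sides as optimised at B3LYP-D3(BJ)/def2-SVP, comes to 22.8 kcal/mol at B3LYP-D3(BJ)/def2-SVP, 23.0 kcal/mol at B3LYP/6-31G(d), 25.2 kcal/mol at PBE0-D3(BJ)/def2-SVP, 27.2 kcal/mol at ωB97X-D/6-311+G(d,p) and 26.6 kcal/mol at ωB97M-V/def2-TZVP. Three of these can be read against the method that supplied the geometries. Set against B3LYP-D3(BJ)/def2-SVP, B3LYP/6-31G(d)//B3LYP-D3(BJ)/def2-SVP moves the barrier, counted from the reactant at its lowest located minimum, by 0.2 kcal/mol, which counts as about the same, both in electronic energy in the gas phase. In the second comparison, set against B3LYP-D3(BJ)/def2-SVP, PBE0-D3(BJ)/def2-SVP//B3LYP-D3(BJ)/def2-SVP raises the barrier, counted from the reactant at its lowest located minimum, by 2.4 kcal/mol, both in electronic energy in the gas phase. In the third, set against B3LYP-D3(BJ)/def2-SVP, ωB97X-D/6-311+G(d,p)//B3LYP-D3(BJ)/def2-SVP raises the barrier, counted from the reactant at its lowest located minimum, by 4.4 kcal/mol, both in electronic energy in the gas phase.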